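The 4-(trifluoromethyl)phenyl member: `O=[C:7]1[CH2:8][CH:1]=[CH:9][C@H:6](c2ccc(C(F)(F)F)cc2)[O:2]1>>O=[C:7]=[O:2].FC(F)(F)c1ccc(/[CH:6]=[CH:9]\[CH:1]=[CH2:8])cc1`. The benzyl member: `O=[C:7]1[CH2:8][CH:1]=[CH:9][C@H:6](Cc2ccccc2)[O:2]1>>O=[C:7]=[O:2].c1ccc(C/[CH:6]=[CH:9]\[CH:1]=[CH2:8])cc1`. Read from left to right, both reactions drawn here are of one class: each is a retro-hetero-Diels-Alder loss of carbon dioxide from a 3,6-dihydro-2-pyranone to a diene.

The two reactants differ at a single place, the group on C6. The 4-(trifluoromethyl)phenyl member has a benzene ring bonded directly to C6, with the trifluoromethyl group para to that bond; the benzyl member has a methylene carbon between C6 and an unsubstituted phenyl ring. Each reactant is a six-membered cyclic ester. Round the ring, the carbonyl carbon C7 is bonded to the methylene carbon C8, C8 to the alkene carbon C1, C1 by a double bond to C9, C9 to C6, C6 to the ring oxygen O2, and O2 back to C7. In both reactions the ring bonds C8-C7 and C6-O2 break, and no new bond forms between atoms that were apart. C8-C1 rises to a double bond, C9-C6 rises to a double bond, O2-C7 rises to a double bond, and C1-C9 drops to a single bond. The changed group stands on a reacting atom: C6 is the carbon that gives up its bond to O2. The products are the same in kind: C7, O2 and the carbonyl oxygen leave as carbon dioxide, and the chain C6, C9, C1, C8 remains as a diene with a methylene end at C8 and the group still on C6.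

The two barriers have the same kind of zero: the reactant at its lowest located minimum; every barrier below is an electronic energy in the gas phase; which barrier is the lower is said only for gaps over 1.0 kcal/mol; both levels use one set of geometries, optimised at B3LYP-D3(BJ)/def2-SVP. At M06-2X/def2-TZVP the calculation gives 46.5 kcal/mol for the 4-(trifluoromethyl)phenyl member and 53.8 kcal/mol for the benzyl member: the 4-(trifluoromethyl)phenyl member has the lower barrier, by 7.3 kcal/mol. For the 4-(trifluoromethyl)phenyl member the barrier at ωB97M-V/def2-TZVP is 45.9 kcal/mol, for the benzyl member it is 52.6 kcal/mol; the gap is 6.7 kcal/mol, and the lower barrier is the 4-(trifluoromethyl)phenyl member's. Between M06-2X/def2-TZVP and ωB97M-V/def2-TZVP the two barriers move by -0.6 kcal/mol (the 4-(trifluoromethyl)phenyl member) and -1.2 kcal/mol (the benzyl member): the gap (the benzyl member's barrier less the 4-(trifluoromethyl)phenyl member's) goes from +7.3 kcal/mol to +6.7 kcal/mol and so moves by 0.6 kcal/mol. Taking the counted pairs of the class together, 387 pairs of 306 reactions, a barrier's move has a median size of 1.5 kcal/mol, a gap's move one of 0.2 kcal/mol, and eight of ten gaps move by no more than 0.4 kcal/mol; counted over the 255 pairs whose gap is called at M06-2X/def2-TZVP: the same order at ωB97M-V/def2-TZVP in 243, the other order in none, too close to call in 12; this pair is one of those counted. When a further pair of the class is taken up, carry the gap over from M06-2X/def2-TZVP to ωB97M-V/def2-TZVP unchanged and allow 0.4 kcal/mol, which covers eight cases of ten; a barrier by itself moves by 1.5 kcal/mol in the median, at least twice as far as a gap (0.2 kcal/mol); how true either level is lies outside these numbers. For this pair the gap's move is 0.6 kcal/mol: beyond the 0.4 kcal/mol that covers eight cases of ten; the pair's order holds: the 4-(trifluoromethyl)phenyl member has the lower barrier at M06-2X/def2-TZVP and at ωB97M-V/def2-TZVP.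

How often such an estimate holds was counted on some computed cases of the class; for further cases it may hold less often.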